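When this bicyclic compound gives off dinitrogen, how far along its path does the saddle point lie?

Let us begin at the reactant end of the path, before any bond has started to change, and read the reaction as drawn: `C=CC[C@H]1C[C@H:2]2[N:4]=[N:5][C@:1]1(C)[N:6]=[N:7]2>>C=CC[C@H]1C[CH:2]=[N:4][N:5]=[C:1]1C.[N:7]#[N:6]`. As drawn, from left to right, this step is a retro-Diels-Alder loss of dinitrogen from the bicyclic adduct of an azine and an alkene.

Take the reactant, `C=CC[C@H]1C[C@H:2]2[N:4]=[N:5][C@:1]1(C)[N:6]=[N:7]2`, atom by atom. C1 and C2 are its two bridgehead carbons, and three bridges of two atoms each run between them. One bridge is the pair N4 and N5, joined by a double bond, with N5 on C1 and N4 on C2. Another is the pair N6 and N7, also joined by a double bond, with N6 on C1 and N7 on C2. The third bridge is all carbon: a ring carbon bearing an allyl group, bound to C1, and a methylene group, bound to C2. Any two bridges close a six-membered ring, so the reactant holds three such rings.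

What does each bridgehead carry? C1 bears a methyl group, and its neighbour in the carbon bridge bears the allyl group. C2 bears a hydrogen, and its neighbour in the carbon bridge is the methylene group. The carbon-carbon double bond of the allyl group is drawn alike on both sides of the arrow.

Now the bonds. Two bonds break: C1-N6 and N7-C2. These are the bonds that hold the bridge of N6 and N7 to the bridgeheads. With both gone, N6 and N7 leave as dinitrogen, `[N:7]#[N:6]`, and N6-N7 rises to a triple bond. The remaining atoms stay in one molecule, `C=CC[C@H]1C[CH:2]=[N:4][N:5]=[C:1]1C`. In it, C1-N5 rises to a double bond, C2-N4 rises to a double bond, and N4-N5 drops to a single bond. Its ring holds six atoms: C1, N5, N4, C2, the methylene carbon and the carbon bearing the allyl group. C1 keeps its methyl group and C2 keeps its hydrogen. How far have C1-N6 and N7-C2 come at the saddle point?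

Counted from the minimum at the reactant end of the path, the energies are electronic, at B3LYP-D3(BJ)/def2-SVP in the gas phase; how far a bond has come is measured by the share made of its change in Wiberg bond order from end to end of the path. This step's barrier is 9.3 kcal/mol and its reaction energy -34.8 kcal/mol. At the saddle point C1-N6 measures 1.83 Å (bond order 0.55) and N7-C2 measures 1.80 Å (bond order 0.57). On the mean the two breaking bonds have come 42% of their way at the saddle point; the 376 steps of its class computed alike show a median of 39%, eight of ten between 36% and 42%: this step lies at the upper edge of that span, within a point of its end. These steps split at their median reaction energy, -35.3 kcal/mol: the more downhill half has its saddle points at a median of 38%, the other half at 39%: within a point of each other: in this class the two halves do not part; this step is of the less downhill half. Taken class by class, 167 classes computed alike: the classes' saddle points lie at a median of 26% in the third with the most downhill median reaction energies (-107.9 kcal/mol to -35.0 kcal/mol), 39% in the middle third, 51% in the third at the uphill end (-7.8 kcal/mol to +38.4 kcal/mol); this step's class, at -35.3 kcal/mol, belongs to the first third; for related steps textbooks know this direction, the more downhill the earlier the saddle point, as the Hammond postulate. A next step of this step's class has 3 points to allow for around the class's median: eight of ten or more of its steps keep within that.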